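Read the reaction as drawn, `COC(=O)[C:5](C)=[N+:4]=[N-:1].COC(=O)C[C:2]#[CH:6]>>COC(=O)C[C:2]1=[CH:6][C@@:5](C)(C(=O)OC)[N:4]=[N:1]1`. C5 is the carbon of the diazo unit and carries a methyl group and an ester group. N1 is the terminal nitrogen of that unit. C6 is the terminal alkyne carbon, and C2 carries a methylene group linked to a second ester group. The step drawn here, read from left to right, is a 1,3-dipolar cycloaddition of a diazo compound to an alkyne. C5-C6 and N1-C2 form in this step and close a five-membered ring, while C5-N4 drops to a single bond and C2-C6 drops from a triple to a double bond.

From these structures the forecaster reasoned that the ester group on C5 lowers the energy of the dipole and makes it less nucleophilic at carbon. The forecaster thought that the methyl group on C5 should add a small hindrance at the forming C5-C6 bond. The forecaster judged the alkyne essentially unactivated and expected no strong electronic pull to speed the addition. The forecaster concluded that these effects should place the barrier somewhat above that of unstabilised diazo compounds. The forecaster reasoned that diazo compounds are intrinsically high in energy and that the step should be strongly downhill. The ester group's stabilisation of the reactant should temper that release somewhat.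

The setting, unless another is named: electronic energy, ωB97M-V/def2-TZVP//B3LYP-D3(BJ)/def2-SVP, the gas phase, with a barrier measured from the separated molecules. The calculation finds a 16.4 kcal/mol barrier at ωB97M-V/def2-TZVP//B3LYP-D3(BJ)/def2-SVP in the gas phase, in electronic energy, above the separated molecules. Concerning the climb, the blind forecast of 21.0 kcal/mol for the barrier in electronic energy above the separated molecules at ωB97M-V/def2-TZVP//B3LYP-D3(BJ)/def2-SVP in the gas phase turned out 4.6 kcal/mol too high.

The first term to enter is zero-point energy, with a 17.2 kcal/mol barrier at ωB97M-V/def2-TZVP//B3LYP-D3(BJ)/def2-SVP in the gas phase, in electronic energy with zero-point energy, above the separated molecules. The enthalpy of activation is the heat that must be taken up at constant pressure to bring the separated molecules to the saddle point. For enthalpy the saddle point stands at a 16.9 kcal/mol barrier at ωB97M-V/def2-TZVP//B3LYP-D3(BJ)/def2-SVP in the gas phase, in enthalpy, above the separated molecules. Going from electronic energy to enthalpy at B3LYP-D3(BJ)/def2-SVP in the gas phase moves the barrier, counted from the separated molecules, by 0.5 kcal/mol: the two values count as about the same. Free energy comes next, with a 29.3 kcal/mol barrier at ωB97M-V/def2-TZVP//B3LYP-D3(BJ)/def2-SVP in the gas phase, in free energy (harmonic, 1 atm), above the separated molecules. Going from electronic energy to free energy (harmonic, 1 atm) at B3LYP-D3(BJ)/def2-SVP in the gas phase raises the barrier, counted from the separated molecules, by 12.9 kcal/mol. The treatment of the low modes brings a 30.8 kcal/mol barrier at ωB97M-V/def2-TZVP//B3LYP-D3(BJ)/def2-SVP in the gas phase, in free energy (low modes after Grimme, 1 atm), above the separated molecules. The other standard state brings a 28.9 kcal/mol barrier at ωB97M-V/def2-TZVP//B3LYP-D3(BJ)/def2-SVP in the gas phase, in free energy (low modes after Grimme, 1 M), above the separated molecules. Its harmonic counterpart is a 27.4 kcal/mol barrier at ωB97M-V/def2-TZVP//B3LYP-D3(BJ)/def2-SVP in the gas phase, in free energy (harmonic, 1 M), above the separated molecules.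

The comparison of levels rests on fixed geometries: one set of structures, the saddle point and the minima on both sides as optimised at B3LYP-D3(BJ)/def2-SVP, gives a barrier in electronic energy above the separated molecules in the gas phase of 12.4 kcal/mol at B3LYP-D3(BJ)/def2-SVP, 16.5 kcal/mol at M06-2X/6-311+G(d,p), 15.2 kcal/mol at M06-2X/6-31G(d), 13.7 kcal/mol at PBE0-D3(BJ)/def2-TZVP and 16.4 kcal/mol at ωB97M-V/def2-TZVP. Set against the geometry's own energies, going from B3LYP-D3(BJ)/def2-SVP to M06-2X/6-31G(d)//B3LYP-D3(BJ)/def2-SVP, in electronic energy in the gas phase, raises the barrier, counted from the separated molecules, by 2.8 kcal/mol. In the same comparison, going from B3LYP-D3(BJ)/def2-SVP to M06-2X/6-311+G(d,p)//B3LYP-D3(BJ)/def2-SVP, in electronic energy in the gas phase, raises the barrier, counted from the separated molecules, by 4.1 kcal/mol. The third such step reads against the same reference: going from B3LYP-D3(BJ)/def2-SVP to PBE0-D3(BJ)/def2-TZVP//B3LYP-D3(BJ)/def2-SVP, in electronic energy in the gas phase, raises the barrier, counted from the separated molecules, by 1.3 kcal/mol.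

The path closes with a reaction energy of -39.1 kcal/mol at B3LYP-D3(BJ)/def2-SVP in the gas phase, in electronic energy, between the minima at the two ends of the path. The step has a reaction energy of -44.9 kcal/mol at ωB97M-V/def2-TZVP//B3LYP-D3(BJ)/def2-SVP in the gas phase, in electronic energy, between the minima at the two ends of the path. It also has a reaction energy of -52.0 kcal/mol at ωB97M-V/def2-TZVP//B3LYP-D3(BJ)/def2-SVP in the gas phase, in electronic energy, between the separate, relaxed molecules of the two sides. The blind forecast of -38.0 kcal/mol for the reaction energy in electronic energy between the separate, relaxed molecules of the two sides at ωB97M-V/def2-TZVP//B3LYP-D3(BJ)/def2-SVP in the gas phase turned out 14.0 kcal/mol too high.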